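I start with what is drawn. The reactant is `CO[C:7]([O:5][CH2:2][C:3](CC#N)=[CH2:4])=[CH2:6]`. C7 carries a methoxy group, the ether oxygen O5 and the terminal methylene C6. O5 is bonded to the methylene C2. C2 is bonded to C3. C3 carries a cyanomethyl group and the terminal methylene C4. The product is `CO[C:7](=[O:5])[CH2:6][CH2:4][C:3](CC#N)=[CH2:2]`.

Now the bonds. C6-C4 forms. O5-C2 breaks. C7-O5 rises to a double bond, and that makes the ester carbonyl. C2-C3 rises to a double bond. C6-C7 drops to a single bond. C3-C4 drops to a single bond. The reacting atoms C2, C3, C4, C6, C7 and O5 form a ring of six atoms at the transition state, and its shape on this path is a boat.

What would one expect from the structures alone? The forecaster reasoned that the methoxy group on C7 should make the climb easier. It thought the cyanomethyl group on C3 would count for little, since it should be remote from the reacting ends. The forecaster judged that a boat should cost extra over a chair, so it expected a barrier raised by that cost. On timing, the forecaster argued that the methoxy group and the growing ester carbonyl should push the cleavage of O5-C2 ahead of the closure of C6-C4. The forecaster pictured a central transition state. It expected one continuous passage with no intermediate.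

I need conventions before any number. For what follows, energies are given in electronic energy at B3LYP-D3(BJ)/def2-SVP in the gas phase, unless something else is named, and a barrier is counted from the minimum at the reactant end of the path. Also, the charges are IAO charges and the bond orders are of Wiberg's kind, in the IAO basis.

I walk the path from the reactant end. I go straight to the top and look at the two bonds that are made and cut. There, 36% into the stretch of the path in which the bonds change, the electronic energy at B3LYP-D3(BJ)/def2-SVP in the gas phase stands at 22.8 kcal/mol above the minimum at the reactant end of the path; C6-C4 is 2.52 Å long (bond order 0.24), O5-C2 is 1.87 Å long (0.48). This point is the saddle point, and the climb comes out as a barrier of 22.8 kcal/mol in electronic energy above the minimum at the reactant end of the path at B3LYP-D3(BJ)/def2-SVP in the gas phase. A single-point energy on the same geometry gives a barrier of 28.2 kcal/mol in electronic energy above the minimum at the reactant end of the path at ωB97M-V/def2-TZVP//B3LYP-D3(BJ)/def2-SVP in the gas phase. On the height: the blind forecast of 28.0 kcal/mol for the barrier in electronic energy above the minimum at the reactant end of the path at B3LYP-D3(BJ)/def2-SVP in the gas phase lies 5.2 kcal/mol over the calculated value.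

Where does this top lie among the bond changes? The blind forecast that the transition state would be central does not hold: judged by how far the bond changes have come, the transition state is early.

Which of the two bonds moves when? I check where each one passes its midpoint. For the ether bond, O5-C2 is half changed at 37% of the stretch of the path in which the bonds change. For the carbon-carbon bond, C6-C4 is half changed at 55% of that stretch. As for the sequence, the blind forecast that O5-C2 would change before C6-C4 along the path holds: along the path O5-C2 changes before C6-C4.

Next I go to the product end. I look at the same two bonds and at the energy. Here, 99% into the stretch of the path in which the bonds change, the electronic energy at B3LYP-D3(BJ)/def2-SVP in the gas phase stands at 16.2 kcal/mol below the minimum at the reactant end of the path; C6-C4 is 1.71 Å long (bond order 0.91), O5-C2 is 2.43 Å long (0.03).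

One question is left: does anything interrupt the passage between the two ends? Regarding the profile, the blind forecast that the path would run in one stage holds: the path has a single stage.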